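`CC(=O)c1ccc([C:6]2=[CH:5][C:4](=[O:3])[C:9](=[O:8])[N:2]2C)cc1`

A methyl group sits on N2, and a phenyl ring with an acetyl group at its para position sits on C6. N2, C6, C5, C4 and C9 make up a five-membered ring, and C5 carries the one hydrogen on that ring. O3 stands on C4 and O8 on C9, so the ring holds two neighbouring carbonyl carbons: C4 as a ketone carbon, and C9 as an amide carbon bonded to N2. The ring's carbon-carbon double bond joins C5 and C6. The reaction as drawn is `CC(=O)c1ccc([C:6]2=[CH:5][C:4](=[O:3])[C:9](=[O:8])[N:2]2C)cc1>>CC(=O)c1ccc(/[C:6]([CH:5]=[C:4]=[O:3])=[N:2]\C)cc1.[C-:9]#[O+:8]`.

Which atoms leave the ring? The product side holds carbon monoxide, and its two atoms are C9 and O8. C9 has two ring neighbours, N2 and C4, so two bonds must break to release it: N2-C9 and C9-C4. No bond forms between atoms that were apart in the reactant. The five-membered ring is gone from the organic product, whose open chain runs from N2 through C6 and C5 to C4 and O3.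

What becomes of the atoms that stay? N2-C6 rises to a double bond, giving an imine with the methyl group on N2 and the acetyl-bearing phenyl ring on C6. C5-C6 drops to a single bond. C4-C5 rises to a double bond, and C4 then has double bonds to both C5 and O3, the arrangement of a ketene. C5 keeps its hydrogen. No drawn bond of the acetyl group or the phenyl ring changes.

How high is the barrier to this loss of carbon monoxide?

Each number in a solvent rests on single points at the gas-phase geometries, in electronic energy at B3LYP-D3(BJ)/def2-SVP, and is set against the gas phase; the barrier is counted from the minimum at the reactant end of the path; up to 0.5 kcal/mol counts as about the same. The calculation gives the step a barrier of 45.2 kcal/mol in the gas phase. Acetonitrile raises the barrier by 5.2 kcal/mol in the conductor-like model and raises it by 7.0 kcal/mol in SMD. Toluene raises the barrier by 2.8 kcal/mol in the conductor-like model and raises it by 4.6 kcal/mol in SMD. Acetonitrile leaves the barrier 2.4 kcal/mol above where toluene leaves it, both in the conductor-like model.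

Which atoms carry the change in charge?

Charges are IAO charges. The labelled atoms are, as drawn, the five ring atoms N2, C6, C5, C4 and C9 with the carbonyl oxygens O3 and O8; at them N2-C9 and C9-C4 break, N2-C6 and C4-C5 rise to double bonds, C5-C6 drops to a single bond, and C9-O8 becomes the triple bond of carbon monoxide. Signs aside, the labelled atoms bear 0.12 e less charge at the transition state than at the reactant end of the path. Take 100 steps computed alike whose labelled atoms bear over 0.10 e less charge, signs aside, at the transition state: acetonitrile in the conductor-like model lowers the barrier in 31 of them, leaves it about the same in 35 and raises it in 34; this step is among the 34 with the higher barrier; in SMD acetonitrile raises this step's barrier.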